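Note to self, groups on the drawing of `O=[C:8]1[C@H:4]2[CH:7]=[C:1](C(F)(F)F)[C@@H:3]([O:6]1)[CH:11]=[C:5]2c1ccccn1>>O=[C:8]=[O:6].FC(F)(F)[c:1]1[cH:7][cH:4][c:5](-c2ccccn2)[cH:11][cH:3]1`: the trifluoromethyl group sits on C1 and a pyridine ring, joined through the carbon next to its nitrogen, sits on C5, with C1 bonded to bridgehead C3 and C5 bonded to bridgehead C4.

As drawn, from left to right, this step is a retro-Diels-Alder loss of carbon dioxide from the bicyclic adduct of a 2-pyrone and an alkyne.

The reactant is a bicycle with three bridges between C3 and C4: the alkene C7-C1, the alkene C5-C11, and the ester bridge O6-C8. C3 bears one hydrogen, with O6, C1 and C11 as its other neighbours. C4 bears one hydrogen, with C8, C7 and C5 as its other neighbours. C8 is the carbonyl carbon of the ester, and O6 is its ring oxygen. Two bonds break: C4-C8 and C3-O6. O6-C8, single as drawn, rises to a double bond. C4-C7, C4-C5, C1-C3 and C3-C11, single as drawn, gain double-bond character. C7-C1 and C5-C11, double as drawn, become bonds of the new ring. New in the products is a benzene ring through C1, C7, C4, C5, C11 and C3, with C3 and C4 as ring carbons that each bear a hydrogen, and with C1 and C5 para to each other. The other product is carbon dioxide, in which C8 bears O6 and the former carbonyl oxygen, each by a double bond.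

The two barriers told here count from the reactant at its lowest located minimum; in this class one molecule passes through the saddle point; all at B3LYP-D3(BJ)/def2-SVP in the gas phase, the geometries and harmonic frequencies too. No vibration is ever at rest; what all of them keep at absolute zero is the zero-point energy, and its change enters the barrier. This step's barrier is 15.5 kcal/mol in electronic energy and 13.7 kcal/mol with zero-point energy: a correction of -1.8 kcal/mol. Among 356 steps of this class the correction runs from -1.9 kcal/mol to -1.5 kcal/mol in four cases of five, with -1.7 kcal/mol as its median; the step told here lies inside that range. To estimate a further step of this class, take 1.7 kcal/mol off its electronic barrier and expect to be within 0.2 kcal/mol, as for at least four in five counted steps. Tried on this step: 15.5 kcal/mol with 1.7 kcal/mol taken off comes to 13.8 kcal/mol; the calculation gives 13.7 kcal/mol: 0.1 kcal/mol off, inside the margin.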